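I start with what is drawn. The dipole is `C[N+:4](=[CH2:3])[N-:6]C(=O)C(F)(F)F`. N4 carries a methyl group, N6 carries a trifluoroacetyl group, and C3 is a methylene end. Its first partner is `C1CC1[CH:8]=[CH2:2]`, with a cyclopropyl group on C8. Its second partner is `COC(=O)[CH:8]=[CH2:2]`, with a methoxycarbonyl group on C8. C2 is the methylene end in both. I write out the cyclopropyl case: `C[N+:4](=[CH2:3])[N-:6]C(=O)C(F)(F)F.C1CC1[CH:8]=[CH2:2]>>C[N:4]1[CH2:3][CH2:2][C@H:8](C2CC2)[N:6]1C(=O)C(F)(F)F`. Two bonds form, C3-C2 and N6-C8. The drawing gives a five-membered ring with the varied group on it. So the one change sits directly on a reacting atom: C8 gains a bond, and the group stands on C8 itself.

What should the change do to the barrier? A forecaster argued from the structures alone. The forecaster reasoned that the trifluoroacetyl group would leave the dipole a poor donor with low-lying frontier orbitals. The forecaster reasoned that the ester would make the alkene strongly activated, with a low-lying empty orbital and a polarised double bond. It argued that the ester conjugation would narrow the orbital gap. The forecaster thought the cyclopropyl ring would be a mild donor through its bent bonds. It judged that this ring should be a weaker activator than an ester. The forecaster expected the methoxycarbonyl member to have the lower barrier, and it guessed a definite gap between the two.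

The setting, unless another is named: electronic energy, ωB97M-V/def2-TZVP//B3LYP-D3(BJ)/def2-SVP, the gas phase, with a barrier measured from the separated molecules. The members are compared by their endo transition states, and the exo ones are left out. The direction of the change comes first. The blind forecast that the methoxycarbonyl member would have the lower barrier holds: the barrier in electronic energy above the separated molecules at ωB97M-V/def2-TZVP//B3LYP-D3(BJ)/def2-SVP in the gas phase for the methoxycarbonyl member, 5.7 kcal/mol, is lower than that for the cyclopropyl member, 9.5 kcal/mol. On the size of the gap, the blind forecast of 2.0 kcal/mol for the gap by which the methoxycarbonyl member would lie below the other, both barriers taken in electronic energy above the separated molecules at ωB97M-V/def2-TZVP//B3LYP-D3(BJ)/def2-SVP in the gas phase, came out 1.8 kcal/mol too small, which counts as a hit. I write the difference down: the barrier in electronic energy above the separated molecules at ωB97M-V/def2-TZVP//B3LYP-D3(BJ)/def2-SVP in the gas phase of the methoxycarbonyl member lies 3.8 kcal/mol below that of the cyclopropyl member.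

Now I look at each transition state. The charges are IAO charges and the bond orders are of Wiberg's kind, in the IAO basis, at B3LYP-D3(BJ)/def2-SVP. The varied group stands on C8. The bond to ask about now is N6-C8. The cyclopropyl member has N6-C8 at 2.57 Å at the transition state of the cyclopropyl member. The methoxycarbonyl member has N6-C8 at 2.54 Å at the transition state of the methoxycarbonyl member. Then C3-C2, the bond between the methylene ends. The two members are about the same in the C3-C2 distance and the charge on C3, all at the transition state. Which bond has come further in each member? C3-C2 is further along than N6-C8 at the transition state of the cyclopropyl member, and at the transition state of the methoxycarbonyl member, C3-C2 is further along than N6-C8. The transition state is early in both members.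

Where does each step end? The reaction energy in electronic energy between the separate, relaxed molecules of the two sides at ωB97M-V/def2-TZVP//B3LYP-D3(BJ)/def2-SVP in the gas phase for the methoxycarbonyl member, -45.8 kcal/mol, is lower than that for the cyclopropyl member, -44.7 kcal/mol.

Now the charges, with the two members as the contrast. I begin at C8, the carbon that holds the varied group. The charge on C8 at the transition state of the cyclopropyl member, -0.07 e, is more positive than that at the transition state of the methoxycarbonyl member, -0.17 e. I move to C2, at the other end of the alkene. The charge on C2 at the transition state of the cyclopropyl member, -0.31 e, is more negative than that at the transition state of the methoxycarbonyl member, -0.27 e. I turn to N6, the atom bearing the trifluoroacetyl group. The charge on N6 at the transition state of the methoxycarbonyl member, -0.29 e, is more positive than that at the transition state of the cyclopropyl member, -0.34 e. Does the charge on N6 at the transition state go along with the barrier here?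

In this pair the lower barrier in electronic energy above the separated molecules at ωB97M-V/def2-TZVP//B3LYP-D3(BJ)/def2-SVP in the gas phase goes with the less negative charge on N6 at the transition state.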